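Which bonds have to be made and broken in `CC(=O)/[CH:7]=[N+:2](/C)[O-:5].CN(C)[C:8]#[C:1]C>>CC(=O)[C@H:7]1[N:2](C)[O:5][C:1](C)=[C:8]1N(C)C`? C7-C8 forms and O5-C1 forms: you have two new bonds to make. Nothing comes apart outright in the drawing. C7-N2 drops to a single bond, and C8-C1, a triple bond on the left, stands as a double bond on the right.

The step drawn here, read from left to right, is a 1,3-dipolar cycloaddition of a nitrone to an alkyne.

Where was the geometry found? The saddle point and the minima on both sides were optimised at B3LYP-D3(BJ)/def2-SVP, and every other level you meet today is a single point on those geometries. At the saddle point the reacting atoms form a ring of five atoms. The non-reacting carbonyl group on C7 is s-trans, with its oxygen on the side of its bond to C7 away from the double bond C7-N2.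

Two questions are open. How high is the barrier? And how far does that number differ from level to level?

One convention before any energy: unless something else is named, barriers are counted from the complex of the two partners and given in electronic energy, in the gas phase, at B3LYP-D3(BJ)/def2-SVP. The calculation gives a barrier of 19.9 kcal/mol in electronic energy above the complex of the two partners at B3LYP-D3(BJ)/def2-SVP in the gas phase. For the whole step it finds a reaction energy that comes to -36.9 kcal/mol in electronic energy between the minima at the two ends of the path at B3LYP-D3(BJ)/def2-SVP in the gas phase.

Now take the other levels, one functional after another, and you begin with B3LYP/def2-SVP, which keeps the basis set of the geometry's level. Here you get a barrier of 21.6 kcal/mol in electronic energy above the complex of the two partners at B3LYP/def2-SVP//B3LYP-D3(BJ)/def2-SVP in the gas phase. Beside it stands a reaction energy that comes to -35.9 kcal/mol in electronic energy between the minima at the two ends of the path at B3LYP/def2-SVP//B3LYP-D3(BJ)/def2-SVP in the gas phase. What is the shift? In electronic energy in the gas phase, the change from B3LYP-D3(BJ)/def2-SVP to B3LYP/def2-SVP//B3LYP-D3(BJ)/def2-SVP raises the barrier, counted from the complex of the two partners, by 1.7 kcal/mol.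

The next level is B3LYP/6-31G(d). Your calculation now gives a barrier of 20.3 kcal/mol in electronic energy above the complex of the two partners at B3LYP/6-31G(d)//B3LYP-D3(BJ)/def2-SVP in the gas phase. With it comes a reaction energy that comes to -38.5 kcal/mol in electronic energy between the minima at the two ends of the path at B3LYP/6-31G(d)//B3LYP-D3(BJ)/def2-SVP in the gas phase. And the shift here? In electronic energy in the gas phase, the change from B3LYP-D3(BJ)/def2-SVP to B3LYP/6-31G(d)//B3LYP-D3(BJ)/def2-SVP moves the barrier, counted from the complex of the two partners, by 0.4 kcal/mol: the two values count as about the same.

The basis set stays for M06-2X/6-31G(d). At this point you have a barrier of 21.1 kcal/mol in electronic energy above the complex of the two partners at M06-2X/6-31G(d)//B3LYP-D3(BJ)/def2-SVP in the gas phase. Next to it you find a reaction energy that comes to -45.4 kcal/mol in electronic energy between the minima at the two ends of the path at M06-2X/6-31G(d)//B3LYP-D3(BJ)/def2-SVP in the gas phase. In electronic energy in the gas phase, the change from B3LYP-D3(BJ)/def2-SVP to M06-2X/6-31G(d)//B3LYP-D3(BJ)/def2-SVP raises the barrier, counted from the complex of the two partners, by 1.2 kcal/mol.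

Two levels remain, with one functional and two basis sets. Take ωB97X-D/def2-SVP next. It yields a barrier of 22.6 kcal/mol in electronic energy above the complex of the two partners at ωB97X-D/def2-SVP//B3LYP-D3(BJ)/def2-SVP in the gas phase, and then a reaction energy that comes to -44.0 kcal/mol in electronic energy between the minima at the two ends of the path at ωB97X-D/def2-SVP//B3LYP-D3(BJ)/def2-SVP in the gas phase. In electronic energy in the gas phase, the change from B3LYP-D3(BJ)/def2-SVP to ωB97X-D/def2-SVP//B3LYP-D3(BJ)/def2-SVP raises the barrier, counted from the complex of the two partners, by 2.7 kcal/mol.

That leaves ωB97X-D/def2-TZVP. The single point there gives a barrier of 25.0 kcal/mol in electronic energy above the complex of the two partners at ωB97X-D/def2-TZVP//B3LYP-D3(BJ)/def2-SVP in the gas phase, and then a reaction energy that comes to -40.1 kcal/mol in electronic energy between the minima at the two ends of the path at ωB97X-D/def2-TZVP//B3LYP-D3(BJ)/def2-SVP in the gas phase. How far is that from where you started? In electronic energy in the gas phase, the change from B3LYP-D3(BJ)/def2-SVP to ωB97X-D/def2-TZVP//B3LYP-D3(BJ)/def2-SVP raises the barrier, counted from the complex of the two partners, by 5.1 kcal/mol.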